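`COC(=O)[C:5]#[N+:4][N-:2]C.COCC[C:9]#[CH:3]`

An ester group sits on C5 and a methyl group on N2 of the first molecule; a methoxyethyl chain sits on C9 and a hydrogen on C3 of the second: `COC(=O)[C:5]#[N+:4][N-:2]C.COCC[C:9]#[CH:3]>>COCC[c:9]1[n:2](C)[n:4][c:5](C(=O)OC)[cH:3]1`.

As drawn, from left to right, this step is a 1,3-dipolar cycloaddition of a nitrile imine to an alkyne.

What are the two molecules on the left? The nitrile imine `C[N-:2][N+:4]#[C:5]C(=O)OC` has an open chain of three atoms, C5, N4 and N2, with a triple bond between C5 and N4, a formal positive charge on N4 and a formal negative charge on N2. The alkyne `[CH:3]#[C:9]CCOC` is terminal, and its triple bond lies between C3 and C9.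

What stands on the right? The one product, `COCCc1cc(C(=O)OC)nn1C`, is a neutral molecule built on a ring of five atoms, with no formal charge on any atom.

Which bonds are new, and which are gone? Two bonds form. C5-C3 forms between the ester-bearing carbon and the alkyne carbon with the hydrogen, and N2-C9 forms between the methyl-bearing nitrogen and the alkyne carbon with the chain. No pair of atoms bonded on the left is parted on the right: the triple bonds C5-N4 and C3-C9 stand as ring bonds in the product.

Which atoms are neighbours in the ring? N2 with its methyl group stands beside C9 with its chain, and C3 with its hydrogen stands between C9 and C5 with its ester group.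

By reaction energy is meant the difference between the separate, relaxed molecules of the two sides; all energies are electronic energies in the gas phase; the two levels differ in how the energy is computed, not in the structures: the geometries are those of B3LYP-D3(BJ)/def2-SVP.

This step's reaction energy reads -116.0 kcal/mol at B3LYP-D3(BJ)/def2-SVP and -106.2 kcal/mol at B3LYP-D3(BJ)/def2-TZVP; that is a shift of +9.8 kcal/mol.

In this class, with 384 steps counted, the median shift is +8.7 kcal/mol and eight of ten fall between +7.9 kcal/mol and +10.2 kcal/mol; this step is among those counted and lies inside that span.

Given a further step of the class, its reaction energy at B3LYP-D3(BJ)/def2-SVP plus 8.7 kcal/mol stands for the one at B3LYP-D3(BJ)/def2-TZVP; 1.5 kcal/mol is the margin, as far as that span reaches from the median; that margin is on the change of level alone.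

For this step the rule yields -116.0 kcal/mol plus 8.7 kcal/mol, that is -107.3 kcal/mol; the calculation at B3LYP-D3(BJ)/def2-TZVP has -106.2 kcal/mol, 1.1 kcal/mol away, inside the margin.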